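`C[C@@H:9]1[C:7](=O)[CH:1]=[C:8]1c1c(F)c(F)c(F)c(F)c1F>>C/[CH:9]=[C:8](/c1c(F)c(F)c(F)c(F)c1F)[CH:1]=[C:7]=O`

`CO[C:8]1=[CH:1][C:7](=O)[C@@H:9]1C>>CO/[C:8]([CH:1]=[C:7]=O)=[CH:9]/C`

The two reactions drawn here belong to one class: read from left to right, each is an electrocyclic ring opening of a cyclobutenone to a vinylketene.

Handedness aside, the single change between the two structures is the group on C8: the pentafluorophenyl member carries there a six-membered carbon ring with five fluorine atoms, and the methoxy member carries an oxygen atom that bears a methyl group. The rest of the two drawings is the same, except that the reactants are drawn with opposite hands at C9; the hand is arbitrary, as the two enantiomers of a reactant have the same barrier. Each reactant is a four-membered ring of C1, C7, C9 and C8. C7 is the carbonyl carbon, with its oxygen outside the ring. C1 carries a hydrogen and is double-bonded to C8. C9 is a saturated ring carbon with a hydrogen and a methyl group, and it joins C8 to C7. In each member one bond breaks, C7-C9, and no bond forms, so the ring opens to a chain. C7-C1 rises to a double bond, C8-C9 rises to a double bond and C1-C8 drops to a single bond. The changed group stands on neither end of the breaking bond: C8 is next to C9, and two bonds that change order meet at C8. Each product is an open chain in which C7, the ketene carbon, is double-bonded to its oxygen and to C1. C1 is singly bonded to C8, which keeps the changed group and is double-bonded to C9, and C9 keeps its methyl group.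

Which barrier is the lower is said only for gaps over 1.0 kcal/mol; the geometries come from the gas phase for both media; the zero of both barriers is the reactant at its lowest located minimum; the numbers compared are electronic energies at B3LYP-D3(BJ)/def2-SVP. The pentafluorophenyl member's barrier stands at 30.7 kcal/mol and the methoxy member's at 27.3 kcal/mol in the gas phase: the methoxy member has the lower barrier, by 3.4 kcal/mol. The pentafluorophenyl member comes to a barrier of 32.5 kcal/mol in a conductor-like polarizable continuum model of acetonitrile, the methoxy member to one of 29.7 kcal/mol: the two lie 2.8 kcal/mol apart, and the methoxy member has the lower barrier. From the gas phase to the conductor-like model of acetonitrile the pentafluorophenyl member's barrier moves by +1.8 kcal/mol and the methoxy member's by +2.4 kcal/mol; taken as the methoxy member's barrier less the pentafluorophenyl member's, the gap is -3.4 kcal/mol in the gas phase and -2.8 kcal/mol in the conductor-like model of acetonitrile, a move of 0.6 kcal/mol. For the 350 pairs counted in this class, which 307 reactions make up, a gap moves by 0.4 kcal/mol in the median where a barrier moves by 1.4 kcal/mol (sizes alone), and by 0.7 kcal/mol or less in eight pairs of ten; the order that is called in the gas phase, in 237 pairs, stands in the conductor-like model of acetonitrile in 213, is turned round in none and is too close to call in 24; the count takes in this pair too. Should a further pair of this class come up, the gap in the conductor-like model of acetonitrile is estimated as the gap in the gas phase, plus or minus 0.7 kcal/mol in eight cases of ten; against a gap's 0.4 kcal/mol, a barrier's own median move is 1.4 kcal/mol: twice as much or more; none of these numbers says how accurate the continuum model is. Here the gap moves by 0.6 kcal/mol, which is within the allowance of 0.7 kcal/mol; the order of the two holds, with the methoxy member the lower in the gas phase as in the conductor-like model of acetonitrile.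

How often such an estimate holds was counted on some computed cases of the class; for further cases it may hold less often.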